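How far along its path does the saddle point of this step lie, and does it stand with the others of its class?

Let us go slowly and start with the groups that sit on the reacting atoms in the reaction as drawn: `C/[N+:3]([CH2-:6])=[CH:9]\C#N.C[C:5]#[CH:4]>>C[N:3]1[CH2:6][CH:4]=[C:5](C)[C@@H:9]1C#N`. One partner is `C/[N+:3]([CH2-:6])=[CH:9]\C#N`. Its nitrogen, N3, carries a methyl group and a formal positive charge. N3 has two further carbon neighbours, and both of them take part in the step. C6 is a methylene end: it has two hydrogens, a formal negative charge and no substituent. C9 is doubly bonded to N3 and carries one hydrogen and a cyano group. The other partner is propyne, `C[C:5]#[CH:4]`. C4 is its terminal alkyne carbon and carries one hydrogen. C5 is the inner alkyne carbon and carries a methyl group.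

As drawn, from left to right, this step is a 1,3-dipolar cycloaddition of an azomethine ylide to an alkyne.

Now take the step atom by atom. Two bonds form, and no bond breaks as drawn. C9-C5 forms between the carbon with the cyano group and the carbon with the methyl group. C6-C4 forms between the methylene end and the alkyne carbon with the hydrogen. Each partner therefore gives two carbons to the new connections, and the two molecules become one.

Follow the atoms around the product, `C[N:3]1[CH2:6][CH:4]=[C:5](C)[C@@H:9]1C#N`: from N3 to C6, on to C4, on to C5, on to C9 and back to N3. That makes a ring of five atoms, with nitrogen as its one heteroatom. C5-C4, a triple bond in the alkyne, is drawn as a double bond in this ring, and N3-C9, a double bond in the ylide, is drawn as a single bond. Every group stays on the atom that carried it. The methyl group is still on N3, the second methyl group is still on C5, the cyano group is still on C9, and C4 keeps its hydrogen. C6 now stands between N3 and C4 with its two hydrogens. C9 has four different neighbours, namely its hydrogen, the cyano group, N3 and C5, and the product is drawn with a defined configuration at that carbon. The formal charges on N3 and C6 are gone from the drawing, and the product is a neutral molecule.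

At B3LYP-D3(BJ)/def2-SVP in the gas phase: electronic energies, counted from the complex of the two partners; a bond's progress is the share made of its change in Wiberg bond order between the path's two ends. This step's barrier is 7.3 kcal/mol and its reaction energy -65.9 kcal/mol. The saddle point has C9-C5 at 2.52 Å (bond order 0.19) and C6-C4 at 2.32 Å (bond order 0.27). At the saddle point the two forming bonds have come 23% of their way on the mean; its class, 123 steps computed alike, has a median of 21%, with eight of ten from 15% to 23%: this step lies at the upper edge of that span, within a point of its end. These steps split at their median reaction energy, -67.2 kcal/mol: the more downhill half has its saddle points at a median of 19%, the other half at 22%: in this class the bonds have come less far at the saddle points of the more downhill steps; this step is of the less downhill half. Its class beside two others computed alike, in the order of their median reaction energies; each gives that median and the median of how far the bonds have come at the saddle points: this step's own class, 123 steps: -67.2 kcal/mol, 21%; 37 steps of the kind a transfer of two hydrogens from formic acid to an imine, drawn as one step: -17.3 kcal/mol, 50%; 54 steps of the kind an ester pyrolysis (syn elimination of an acid from a carboxylic or carbonic ester): +9.6 kcal/mol, 53%. A next step of this step's class has 6 points to allow for around the class's median: eight of ten or more of its steps keep within that; less far the more downhill that next step is.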